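Study notes, ring first: `CN(C)C(=O)[C:9]1=[C:3](C#N)[C:1](=[O:5])[C:2](=[O:8])[O:7]1`. Five ring atoms: C9, C3, C1, C2 and O7. C9 carries the dimethylamide group and is bonded to the ring oxygen O7. C3, its double-bond partner, carries the cyano group. C1 and C2 are two neighbouring carbonyl carbons, with O5 on C1 and O8 on C2, and C2 is the one bonded to O7.

The step as drawn: `CN(C)C(=O)[C:9]1=[C:3](C#N)[C:1](=[O:5])[C:2](=[O:8])[O:7]1>>CN(C)C(=O)[C:9]([C:3](C#N)=[C:1]=[O:5])=[O:7].[C-:2]#[O+:8]`. C2 leaves with O8, so O7-C2 and C2-C1 both break, no new bond forms and the ring opens. In the open chain, O7-C9 rises to a double bond, C3-C9 drops to a single bond and C1-C3 rises to a double bond; in the leaving fragment, C2-O8 rises to a triple bond. As drawn, from left to right, this step is a loss of carbon monoxide from a furan-2,3-dione to an alpha-oxoketene.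

The saddle point and the minima on both sides were optimised at B3LYP-D3(BJ)/def2-SVP in the gas phase, and every other level here is a single point on those geometries. How high is the barrier at the geometry's own level? What does each single-point level do to that number? Unless something else is named, barriers are counted from the reactant at its lowest located minimum and given in electronic energy, in the gas phase, at B3LYP-D3(BJ)/def2-SVP.

Shifts come first. Going from B3LYP-D3(BJ)/def2-SVP to M06-2X/6-311+G(d,p)//B3LYP-D3(BJ)/def2-SVP, in electronic energy in the gas phase, lowers the barrier, counted from the reactant at its lowest located minimum, by 1.9 kcal/mol. The second single point has a different functional and a different basis set, and going from B3LYP-D3(BJ)/def2-SVP to ωB97M-V/def2-TZVP//B3LYP-D3(BJ)/def2-SVP, in electronic energy in the gas phase, lowers the barrier, counted from the reactant at its lowest located minimum, by 1.6 kcal/mol. The third shares its basis set with the first single point and has a functional of its own, and going from B3LYP-D3(BJ)/def2-SVP to ωB97X-D/6-311+G(d,p)//B3LYP-D3(BJ)/def2-SVP, in electronic energy in the gas phase, moves the barrier, counted from the reactant at its lowest located minimum, by 0.2 kcal/mol: the two values count as about the same.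

Now the barrier heights, in the same order of levels. With the saddle point and the minima on both sides kept as optimised at B3LYP-D3(BJ)/def2-SVP, the barrier in electronic energy above the reactant at its lowest located minimum in the gas phase comes to 25.9 kcal/mol at B3LYP-D3(BJ)/def2-SVP, 24.0 kcal/mol at M06-2X/6-311+G(d,p), 24.3 kcal/mol at ωB97M-V/def2-TZVP and 25.7 kcal/mol at ωB97X-D/6-311+G(d,p).

Last question: where do the two sides of the step lie relative to each other at each level? The geometry's own level carries a 20.8 kcal/mol reaction energy between the separate, relaxed molecules of the two sides, in electronic energy at B3LYP-D3(BJ)/def2-SVP in the gas phase. For the first single point the calculation has an 11.5 kcal/mol reaction energy between the separate, relaxed molecules of the two sides, in electronic energy at M06-2X/6-311+G(d,p)//B3LYP-D3(BJ)/def2-SVP in the gas phase. The second single point comes with a 12.6 kcal/mol reaction energy between the separate, relaxed molecules of the two sides, in electronic energy at ωB97M-V/def2-TZVP//B3LYP-D3(BJ)/def2-SVP in the gas phase. The third comes with a 14.8 kcal/mol reaction energy between the separate, relaxed molecules of the two sides, in electronic energy at ωB97X-D/6-311+G(d,p)//B3LYP-D3(BJ)/def2-SVP in the gas phase.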